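Read as drawn, `COC(=O)Oc1cn[c:5]([N:4]=[N+:1]=[N-:3])[n:7]c1>>COC(=O)Oc1cn[c:5]2[n:4][n:1][n:3][n:7]2c1` has its azide group on C5, bonded through N4, with N1 as the central nitrogen and N3 as the terminal one. C5 belongs to a six-membered ring and lies between two ring nitrogens, of which N7 is the one that reacts. The methyl carbonate group stands on the ring carbon opposite C5. N3 and N7 share no bond in the reactant, and N7-N3 is the bond that forms. All three azide nitrogens stay in the molecule: the product has a five-membered ring of four nitrogens and one carbon, fused to the six-membered ring.

The step drawn here, read from left to right, is an azide-tetrazole ring closure.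

How high is the barrier to closing N7-N3, and how far does that number differ from level to level? What energy lies between the two sides at each level? The saddle point and the minima on both sides were optimised at B3LYP-D3(BJ)/def2-SVP, and every other level named below is a single point on those geometries.

The level is B3LYP-D3(BJ)/def2-SVP in the gas phase and the energies are given in electronic energy, unless something else is named; a barrier is counted from the reactant at its lowest located minimum. For the geometry's own level, the calculation finds a barrier in electronic energy above the reactant at its lowest located minimum at B3LYP-D3(BJ)/def2-SVP in the gas phase that comes to 25.1 kcal/mol. The step carries a 6.1 kcal/mol reaction energy in electronic energy between the separate, relaxed molecules of the two sides at B3LYP-D3(BJ)/def2-SVP in the gas phase.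

Among the single points, one entry is a barrier in electronic energy above the reactant at its lowest located minimum at B3LYP/6-31G(d)//B3LYP-D3(BJ)/def2-SVP in the gas phase that comes to 23.0 kcal/mol. Going from B3LYP-D3(BJ)/def2-SVP to B3LYP/6-31G(d)//B3LYP-D3(BJ)/def2-SVP, in electronic energy in the gas phase, lowers the barrier, counted from the reactant at its lowest located minimum, by 2.1 kcal/mol. The same minima come with a 3.8 kcal/mol reaction energy in electronic energy between the separate, relaxed molecules of the two sides at B3LYP/6-31G(d)//B3LYP-D3(BJ)/def2-SVP in the gas phase.

The next two single points keep the basis set of the geometry and change the method. One of them yields a barrier in electronic energy above the reactant at its lowest located minimum at PBE0-D3(BJ)/def2-SVP//B3LYP-D3(BJ)/def2-SVP in the gas phase that comes to 25.2 kcal/mol. Going from B3LYP-D3(BJ)/def2-SVP to PBE0-D3(BJ)/def2-SVP//B3LYP-D3(BJ)/def2-SVP, in electronic energy in the gas phase, moves the barrier, counted from the reactant at its lowest located minimum, by 0.2 kcal/mol, which counts as about the same. Its figure for the two sides is a 1.9 kcal/mol reaction energy in electronic energy between the separate, relaxed molecules of the two sides at PBE0-D3(BJ)/def2-SVP//B3LYP-D3(BJ)/def2-SVP in the gas phase. The other yields a barrier in electronic energy above the reactant at its lowest located minimum at ωB97X-D/def2-SVP//B3LYP-D3(BJ)/def2-SVP in the gas phase that comes to 26.5 kcal/mol. Going from B3LYP-D3(BJ)/def2-SVP to ωB97X-D/def2-SVP//B3LYP-D3(BJ)/def2-SVP, in electronic energy in the gas phase, raises the barrier, counted from the reactant at its lowest located minimum, by 1.4 kcal/mol. Beside it stands a 2.5 kcal/mol reaction energy in electronic energy between the separate, relaxed molecules of the two sides at ωB97X-D/def2-SVP//B3LYP-D3(BJ)/def2-SVP in the gas phase.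

The remaining two single points share one method and differ in basis set. The smaller-numbered question of the barrier comes to this pair as well: what do they give? The calculation arrives at a barrier in electronic energy above the reactant at its lowest located minimum at M06-2X/6-311+G(d,p)//B3LYP-D3(BJ)/def2-SVP in the gas phase that comes to 27.4 kcal/mol. Going from B3LYP-D3(BJ)/def2-SVP to M06-2X/6-311+G(d,p)//B3LYP-D3(BJ)/def2-SVP, in electronic energy in the gas phase, raises the barrier, counted from the reactant at its lowest located minimum, by 2.4 kcal/mol. The two sides there carry a 3.3 kcal/mol reaction energy in electronic energy between the separate, relaxed molecules of the two sides at M06-2X/6-311+G(d,p)//B3LYP-D3(BJ)/def2-SVP in the gas phase. With the other basis set, the saddle point stands at a barrier in electronic energy above the reactant at its lowest located minimum at M06-2X/def2-TZVP//B3LYP-D3(BJ)/def2-SVP in the gas phase that comes to 28.4 kcal/mol. Going from B3LYP-D3(BJ)/def2-SVP to M06-2X/def2-TZVP//B3LYP-D3(BJ)/def2-SVP, in electronic energy in the gas phase, raises the barrier, counted from the reactant at its lowest located minimum, by 3.3 kcal/mol. The step closes the list with a 3.5 kcal/mol reaction energy in electronic energy between the separate, relaxed molecules of the two sides at M06-2X/def2-TZVP//B3LYP-D3(BJ)/def2-SVP in the gas phase.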